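A: On the left of `N#CC/[C:7]([CH3:6])=[CH:9]/[CH:8]=[O:2]>>N#CC[C:7](=[CH2:6])/[CH:9]=[CH:8]\[OH:2]`, C6 is a methyl carbon on C7, and C7 also carries a methylene group bearing the cyano group. C7 is double-bonded to C9, C9 is joined to C8, and C8 is an aldehyde carbon with O2 on it.

B: And the atoms that move?

A: H6 starts on C6 and ends on O2. H6-C6 breaks and H6-O2 forms. Along the chain, C6-C7 rises to a double bond, C7-C9 drops to a single bond, C9-C8 rises to a double bond, and C8-O2 drops to a single bond.

B: What do we call it?

A: The step drawn here, read from left to right, is a [1,5] sigmatropic shift of hydrogen from a methyl group, cis to the carbonyl group, to the oxygen of an enone or enal, giving a dienol.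

B: How high is the saddle point, then? And is "the barrier" one number, or does it depend on which energy we quote and where we start counting?

A: Let us begin with the bare electronic energy. Unless the sentence names something else, read every energy as electronic energy at ωB97M-V/def2-TZVP on geometries from B3LYP-D3(BJ)/def2-SVP in the gas phase and every barrier as measured from the reactant at its lowest located minimum. The calculation gives a barrier of 30.2 kcal/mol above the reactant at its lowest located minimum, in electronic energy at ωB97M-V/def2-TZVP//B3LYP-D3(BJ)/def2-SVP in the gas phase.

B: What happens once the vibrations enter, beginning with zero-point energy?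

A: That rung of the ladder has a barrier of 27.7 kcal/mol above the reactant at its lowest located minimum, in electronic energy with zero-point energy at ωB97M-V/def2-TZVP//B3LYP-D3(BJ)/def2-SVP in the gas phase.

B: Enthalpy next?

A: Next comes a barrier of 27.0 kcal/mol above the reactant at its lowest located minimum, in enthalpy at ωB97M-V/def2-TZVP//B3LYP-D3(BJ)/def2-SVP in the gas phase.

B: And free energy, with every mode treated as harmonic?

A: Here the step has a barrier of 28.7 kcal/mol above the reactant at its lowest located minimum, in free energy (harmonic, 1 atm) at ωB97M-V/def2-TZVP//B3LYP-D3(BJ)/def2-SVP in the gas phase.

B: What changes with the treatment of low modes after Grimme?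

A: It gives each vibration an entropy between that of a harmonic oscillator and that of a free rotor, closer to the rotor the softer the vibration, while zero-point energy and enthalpy stay harmonic. With that treatment, the step has a barrier of 28.6 kcal/mol above the reactant at its lowest located minimum, in free energy (low modes after Grimme, 1 atm) at ωB97M-V/def2-TZVP//B3LYP-D3(BJ)/def2-SVP in the gas phase.

B: Does the standard state matter?

A: Take the harmonic count first, which becomes a barrier of 28.7 kcal/mol above the reactant at its lowest located minimum, in free energy (harmonic, 1 M) at ωB97M-V/def2-TZVP//B3LYP-D3(BJ)/def2-SVP in the gas phase. The count with treated low modes comes to a barrier of 28.6 kcal/mol above the reactant at its lowest located minimum, in free energy (low modes after Grimme, 1 M) at ωB97M-V/def2-TZVP//B3LYP-D3(BJ)/def2-SVP in the gas phase.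

B: Where does the count start?

A: One molecule reacts here. The minimum at the reactant end of the path serves as a starting point of its own, and from it the calculation has a barrier of 30.2 kcal/mol above the minimum at the reactant end of the path, in electronic energy at ωB97M-V/def2-TZVP//B3LYP-D3(BJ)/def2-SVP in the gas phase.

B: Where does the step lead?

A: The step has a reaction energy of 9.2 kcal/mol between the minima at the two ends of the path, in electronic energy at ωB97M-V/def2-TZVP//B3LYP-D3(BJ)/def2-SVP in the gas phase. The path also shows a reaction energy of 10.4 kcal/mol between the minima at the two ends of the path, in electronic energy at B3LYP-D3(BJ)/def2-SVP in the gas phase.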